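Read as drawn, each of the two molecules carries one substituent: the triazine `Fc1ccccc1-c1nccnn1` has a fluorophenyl group, with its fluorine in the ortho position, and the alkyne `C#CC1CC1` has a cyclopropyl group. The whole step, with its reacting atoms labelled, is `Fc1ccccc1-[c:4]1nc[cH:3][n:1][n:5]1.C1CC1[C:2]#[CH:7]>>Fc1ccccc1-[c:4]1nc[cH:3][c:2](C2CC2)[cH:7]1.[N:1]#[N:5]`. The step drawn here, read from left to right, is a Diels-Alder reaction of a triazine or pyridazine with an alkyne in which dinitrogen leaves in the same kinetic step. From the saddle point the path followed at this level leads down to the aromatic ring and dinitrogen; at the bicyclic adduct's geometry, far below the saddle point, it crosses a nearly flat shelf, falling only a little, without stopping at a minimum: on this path cycloaddition and loss of dinitrogen are one step.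

The triazine is a six-membered ring of three nitrogen and three carbon atoms. Its reacting carbons, C4 and C3, stand para to each other. C4 bears the fluorophenyl group and has N5 as one ring neighbour; C3 bears a hydrogen and has N1 as one ring neighbour. N1 and N5 are bonded to each other. The alkyne is terminal: C2 bears the cyclopropyl group, C7 bears a hydrogen, and C7-C2 is its triple bond.

Two bonds form, C4-C7 and C3-C2, and each joins a ring carbon of the triazine to one end of the alkyne. The carbon with the aryl group meets the alkyne end with the hydrogen, and the ring carbon with the hydrogen meets the alkyne end with the cyclopropyl group. Two bonds break, C4-N5 and N1-C3, and these are the bonds that tie N5 and N1 to the ring. N5-N1 is the triple bond of the departing dinitrogen `N#N`. The product `Fc1ccccc1-[c:4]1[cH:7][c:2](C2CC2)[cH:3]cn1` has a new pyridine ring in which the four reacting carbons run C4, C7, C2, C3: C4 bears the fluorophenyl group, C7 a hydrogen, C2 the cyclopropyl group and C3 a hydrogen, and C7-C2 is a ring bond.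

The two barriers told here count from the separated molecules; in this class two molecules meet at the saddle point; all at B3LYP-D3(BJ)/def2-SVP in the gas phase, the geometries and harmonic frequencies too. To the electronic barrier is added the change in zero-point energy, the energy that a molecule's vibrations keep even at absolute zero. In electronic energy the barrier is 19.3 kcal/mol, with zero-point energy 20.0 kcal/mol: this step's correction comes to +0.7 kcal/mol. Counted over 296 of the class's steps, the correction has a median of +0.8 kcal/mol; the middle four fifths reach from +0.5 kcal/mol to +1.1 kcal/mol; the step told here lies inside that range. Adding 0.8 kcal/mol to the electronic barrier of each of these steps gave the one with zero-point energy to within 0.3 kcal/mol in at least four cases in five: the margin to keep. 19.3 kcal/mol plus 0.8 kcal/mol makes 20.1 kcal/mol; computed: 20.0 kcal/mol; the gap, 0.1 kcal/mol, lies inside the margin.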